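`CO[C:5]([O:8][CH2:2][C:1](C(C)(C)C)=[CH2:4])=[S:9]>>CO[C:5](=[O:8])[S:9][CH2:4][C:1](C(C)(C)C)=[CH2:2]`

`CO[C:5]([O:8][CH2:2][C:1](c1ccccc1)=[CH2:4])=[S:9]>>CO[C:5](=[O:8])[S:9][CH2:4][C:1](c1ccccc1)=[CH2:2]`

Each of the two reactions drawn here, read from left to right, is a [3,3] rearrangement of an O-allylic thiono compound to the S-allylic thiolo compound, drawn as one step.

The single change between the two structures is the group on C1: the tert-butyl member carries a tert-butyl group there, and the phenyl member a phenyl group. The remaining atoms of the two reactants are the same. In each reactant, C5 bears a methoxy group, a double bond to S9 and a single bond to O8. O8 is joined to the methylene carbon C2, C2 is joined to C1, and C1 has a double bond to the terminal methylene carbon C4. In both members, the S9-C4 bond forms and the O8-C2 bond breaks. C5-O8 rises to a double bond and S9-C5 drops to a single bond; C2-C1 rises to a double bond and C1-C4 drops to a single bond. The reacting atoms form a ring of six atoms at the chair transition state. C1 is one of these atoms, so the changed group is attached directly to the ring. C1 neither gains nor loses a neighbour, and it stands next to both C2 and C4. In each product, C5 keeps its methoxy group, and S9 links C5 to C4, which is joined to C1. C2 is the terminal methylene carbon.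

The barriers are given in electronic energy, all of them at B3LYP-D3(BJ)/def2-SVP; which barrier is the lower is said only for gaps over 1.0 kcal/mol; both media use one set of geometries, optimised in the gas phase; the two barriers have the same kind of zero: the reactant at its lowest located minimum.

In the gas phase, the tert-butyl member has a barrier of 25.2 kcal/mol and the phenyl member one of 26.3 kcal/mol: the two lie 1.1 kcal/mol apart, and the tert-butyl member has the lower barrier.

The barriers in a conductor-like polarizable continuum model of toluene are 24.0 kcal/mol for the tert-butyl member and 25.0 kcal/mol for the phenyl member, a gap of 1.0 kcal/mol: too close to call.

The tert-butyl member's barrier moves by -1.2 kcal/mol from the gas phase to the conductor-like model of toluene, the phenyl member's by -1.3 kcal/mol; the gap between the two, counted as the phenyl member's barrier less the tert-butyl member's, changes from +1.1 kcal/mol to +1.0 kcal/mol, by 0.1 kcal/mol.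

Over 155 counted pairs, made of 135 reactions of this class, by size, the median move is 0.9 kcal/mol for a barrier and 0.3 kcal/mol for a gap, and eight gaps of ten move by 0.7 kcal/mol or less; counted over the 83 pairs whose gap is called in the gas phase: the same order in the conductor-like model of toluene in 76, the other order in none, too close to call in 7; this pair is one of those counted.

When a further pair of the class is taken up, the gap in the conductor-like model of toluene is estimated as the gap in the gas phase, plus or minus 0.7 kcal/mol in eight cases of ten; the barriers themselves move at least twice as far: 0.9 kcal/mol in the median against 0.3 kcal/mol; these numbers are on the change of medium alone, not on how true the continuum model is.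

Worked on this pair: a move of 0.1 kcal/mol, within the allowance of 0.7 kcal/mol; the order of the two is called in the gas phase and too close to call in the conductor-like model of toluene.

How often such an estimate holds was counted on some computed cases of the class; for further cases it may hold less often.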